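Notes to self on the boat rearrangement of `C=COCC(=C)N(C)C(C)=O` to `C=C(CCC=O)N(C)C(C)=O`. What the forecaster could see: the two drawn structures, the list of bonds that change, the boat shape that was asked for, and the level and medium. What it could not see: any number from the calculation. Everything in the next paragraph is therefore reasoning from the drawing alone.

Reading the drawing myself, with labels: `CC(=O)N(C)[C:5]([CH2:6][O:3][CH:4]=[CH2:8])=[CH2:9]>>CC(=O)N(C)[C:5](=[CH2:6])[CH2:9][CH2:8][CH:4]=[O:3]`. O3-C6 breaks and C8-C9 forms. C4-O3 rises to a double bond, which makes the aldehyde, and C6-C5 rises to a double bond as well. C8-C4 drops to a single bond, and C5-C9 drops to a single bond. The reacting atoms O3, C4, C8, C9, C5 and C6 close a ring of six atoms at the transition state, in the boat shape. The amide nitrogen sits on C5, an atom that takes part in neither the forming nor the breaking bond.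

Now the forecast, shortened. The forecaster reasoned that the nitrogen on C5 would push electron density toward C9 and take something off the barrier. It also expected the boat arrangement to cost extra energy against a chair, and it guessed the barrier with both effects in mind. The forecaster assumed that a substituent on C5 should change the geometry of the transition state hardly at all. For the lengths, the forecaster pictured an open transition state, in which the forming carbon-carbon contact would still be long and the breaking carbon-oxygen bond would be clearly stretched. The forecaster judged bond making and bond breaking to be about equally advanced, so it expected a transition state in the middle of the path.

On to the calculation, geometry before energy. The optimised saddle point is characterised by a single imaginary frequency of 422i cm-1. The new carbon-carbon contact is where I look next: the structure has C8-C9 measuring 2.45 Å at the transition state, on its way to C8-C9 measuring 1.54 Å at the product end of the path. The blind forecast of 2.30 Å for C8-C9 at the transition state was 0.15 Å too short, which counts as a hit. For the ether bond, the path starts with O3-C6 measuring 1.42 Å at the reactant end of the path and reaches O3-C6 measuring 1.95 Å at the transition state. On this length, the forecast of 1.95 Å for O3-C6 was exactly right, which counts as a hit.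

How far has each bond come? A convention to fix beforehand: by bond order is meant the Wiberg bond order in the IAO basis, by charge the IAO charge, at B3LYP-D3(BJ)/def2-SVP. The saddle point carries a C8-C9 bond order of 0.27 at the transition state and an O3-C6 bond order of 0.42. In terms of progress, C8-C9 has made 27% of its change in bond order, while O3-C6 has made 56% of its change in bond order. Bond breaking is thus further along than bond making, whereas the forecaster had expected the two to be about equally advanced. Put into one figure, the two forming and breaking bonds have made 42% of their change in bond order on average. Where that places the saddle point along the path: the blind forecast that the transition state would be central holds: the transition state is central.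

The energy comes at the end of these notes. Convention, so that I do not mix things up when I reread this: energies are given in electronic energy at ωB97M-V/def2-TZVP//B3LYP-D3(BJ)/def2-SVP in the gas phase, unless something else is named, and a barrier is counted from the reactant at its lowest located minimum. The product side lies at a reaction energy in electronic energy between the separate, relaxed molecules of the two sides at ωB97M-V/def2-TZVP//B3LYP-D3(BJ)/def2-SVP in the gas phase that comes to -18.6 kcal/mol. Across the functionals tried, on the geometries optimised at B3LYP-D3(BJ)/def2-SVP, the saddle point's and those of the minima on both sides, the barrier in electronic energy above the reactant at its lowest located minimum in the gas phase comes to 32.2 kcal/mol at B3LYP-D3(BJ)/def2-SVP, 38.8 kcal/mol at M06-2X/6-31G(d), 38.8 kcal/mol at M06-2X/def2-TZVP, 35.5 kcal/mol at PBE0-D3(BJ)/def2-SVP and 38.0 kcal/mol at ωB97M-V/def2-TZVP. As for the height of the climb, the blind forecast of 33.0 kcal/mol for the barrier in electronic energy above the reactant at its lowest located minimum at ωB97M-V/def2-TZVP//B3LYP-D3(BJ)/def2-SVP in the gas phase was 5.0 kcal/mol too low.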